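The first reactant, `NO[C:5]1([OH:4])C[CH:8]1N`, is a three-membered carbon ring. Its carbon C5 carries two oxygen substituents: the hydroxyl group made of O4 and H4, and an oxygen that bears an amino group. The neighbouring ring carbon C8 carries an amino group and one hydrogen, and a methylene group completes the ring. The second reactant is carbon dioxide, `O=[C:9]=[O:7]`, with carbon C9 and oxygen O7 among the reacting atoms. The product `NO[C:5](C[CH:8](N)[C:9](=O)[OH:7])=[O:4]` is an open chain. To reach it, C8-C5 breaks and the ring opens, C8-C9 forms and ties the carbon dioxide carbon to the chain, O4-H4 breaks, and O7-H4 forms to give the carboxylic acid. In the drawn structures C5-O4 rises to a double bond and C9-O7 drops to a single bond. The atoms H4, O4, C5, C8, C9 and O7 make up a ring of six atoms at the transition state.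

From the structures alone, the forecaster reasoned that cleaving a ring carbon-carbon bond while its replacement is only starting to form would be costly. It also thought that carbon dioxide would be a reluctant electrophile, and it expected the amino group on C8 to give little help to a carbanion-like carbon. On this reasoning the barrier was expected to be high. The forecaster pictured the carbon skeleton rearranging at the outset, and it thought the proton would move only once charge had built up on O7. Within that proton transfer it expected the old oxygen-hydrogen bond to loosen ahead of the making of the new one. The forecaster thought a large release of energy would be balanced by extensive carbon-carbon changes, so the transition state should lie midway. The path was expected to show two stages through a single transition state, skeleton and then proton.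

Two conventions are needed for following the path. For the energies, unless something else is named, an energy here is an electronic energy at B3LYP-D3(BJ)/def2-SVP in the gas phase, and a barrier is counted from the complex of the two partners. For the bonds, by bond order is meant the Wiberg bond order in the IAO basis, by charge the IAO charge.

The place to look on the way up is the summit itself, where the two carbon-carbon contacts of C8 and the two oxygen-hydrogen contacts of H4 can be set side by side: 49% into the stretch of the path in which the bonds change, the electronic energy at B3LYP-D3(BJ)/def2-SVP in the gas phase stands at 28.0 kcal/mol above the complex of the two partners; C8-C9 is 2.10 Å long (bond order 0.36), O7-H4 is 1.71 Å long (0.13), C8-C5 is 2.01 Å long (0.33), O4-H4 is 1.00 Å long (0.71). The calculation gives the transition state comes at 49% of the stretch of the path in which the bonds change. On the position of the transition state: the blind forecast that the transition state would be central does not hold: judged by how far the bond changes have come, the transition state is early. The climb from the complex comes out as a 28.0 kcal/mol barrier in electronic energy above the complex of the two partners at B3LYP-D3(BJ)/def2-SVP in the gas phase. A single-point energy on the same geometry gives a 34.4 kcal/mol barrier in electronic energy above the complex of the two partners at ωB97M-V/def2-TZVP//B3LYP-D3(BJ)/def2-SVP in the gas phase. On the height: the blind forecast of 38.0 kcal/mol for the barrier in electronic energy above the complex of the two partners at B3LYP-D3(BJ)/def2-SVP in the gas phase came out 10.0 kcal/mol too high.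

What remains to follow beyond the summit is the proton H4 between its two oxygens. As for the sequence of ring opening and proton release, along the path C8-C5 changes before O4-H4. The new carbon-carbon bond can be put against the same hydroxyl bond, and along the path C8-C9 changes before O4-H4. On the two bonds to hydrogen: the blind forecast that O4-H4 would change before O7-H4 along the path stays open: the calculation does not settle it. On the shape of the path: the forecast that the path would run in two stages does not hold: the path has a single stage. At the product end of the stretch the open chain and the acid group are the things to inspect: 100% into the stretch of the path in which the bonds change, the electronic energy at B3LYP-D3(BJ)/def2-SVP in the gas phase stands at -7.4 kcal/mol above the complex of the two partners; C8-C9 is 1.66 Å long (bond order 0.86), O7-H4 is 0.99 Å long (0.74), C8-C5 is 2.25 Å long (0.04), O4-H4 is 1.67 Å long (0.10).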